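`[BH3-:7][NH3+:8].Clc1ccccc1[CH:1]=[O:5]`

You want the bonds that have to be made and broken, H8-O5 and H7-C1 on the one hand, H8-N8 and B7-H7 on the other, and the reaction as drawn carries the labels of their heavy atoms, each hydrogen being named after the atom it starts on: `[BH3-:7][NH3+:8].Clc1ccccc1[CH:1]=[O:5]>>[BH2:7][NH2:8].Clc1ccccc1[CH2:1][OH:5]`. The step drawn here, read from left to right, is a transfer of two hydrogens from an amine borane to a carbonyl group.

Which of those bonds are new? Two bonds form, H8-O5 and H7-C1, and two break, H8-N8 and B7-H7. Now take the left-hand side molecule by molecule. The amine borane, `[BH3-:7][NH3+:8]`, is a pair of atoms, B7 and N8, joined by a single bond. B7 carries H7 and two further hydrogens, and the drawing gives it a formal minus charge. N8 carries H8 and two further hydrogens, with a formal plus charge. Where do the two hydrogens that move sit, then? One sits on each end of that bond: H7 on boron, H8 on nitrogen.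

The partner, `[O:5]=[CH:1]c1ccccc1Cl`, is an aldehyde. Its carbon C1 bears one hydrogen, a double bond to O5 and a benzene ring, and the ring carbon next to the one holding C1 bears a chlorine atom. What receives the two hydrogens? The two ends of the carbonyl group: H7 goes to C1, H8 goes to O5, and C1-O5 drops to a single bond.

What is new on the right? C1 now bears two hydrogens and O5 bears the former H8, which makes this molecule an alcohol, `OCc1ccccc1Cl`. In the other product, `[BH2:7][NH2:8]`, B7 and N8 each bear two hydrogens, and the formal charges are gone.

Geometries from B3LYP-D3(BJ)/def2-SVP; on them electronic energies in the gas phase, barriers from the complex of the two partners. From the separated molecules this step's barrier at B3LYP-D3(BJ)/def2-SVP reads -0.9 kcal/mol: the minus sign means that the saddle point lies below them; they first bind to a complex 12.3 kcal/mol below them, and from that complex the barriers here are counted. Keep basis-set superposition in mind: with a double-zeta basis, partners that sit close use each other's basis functions, so the complex and the saddle point both come out a few kcal/mol too low relative to the separated molecules. 11.4 kcal/mol at B3LYP-D3(BJ)/def2-SVP, 13.8 kcal/mol at ωB97M-V/def2-TZVP: this step's barrier moves by +2.4 kcal/mol between the two. Of its class 155 steps are computed alike: for them that move has a median of +3.4 kcal/mol, and eight of ten lie between +2.4 kcal/mol and +4.3 kcal/mol: this step lies at the lower edge of that span. A next step of this class computed alike: its barrier at B3LYP-D3(BJ)/def2-SVP plus the class's median, give or take 1.0 kcal/mol, is what to expect at ωB97M-V/def2-TZVP: it held in eight of ten or more of these steps. On this step itself 11.4 kcal/mol with the median added gives 14.8 kcal/mol, 1.0 kcal/mol from the 13.8 kcal/mol at ωB97M-V/def2-TZVP: within that allowance; without the median added the miss is 2.4 kcal/mol; this step is itself among the 155 steps counted.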